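Look at the drawn structures: `C1N(CCCCC1)C[CH2:6]N1CCN(c2cc(Cl)cc(c2)Cl)C1=O.c12ccccc2C(=O)[N:1](C1=O)[O:7]>>C1CN(C(=O)N1[CH:6]CN1CCCCCC1)c1cc(cc(c1)Cl)Cl.c1cc2c(cc1)C(=O)[N:1](C2=O)[OH:7]`. On the left you have the substrate, a five-membered cyclic urea with a dichlorophenyl group on one ring nitrogen. The other ring nitrogen carries C6, a methylene carbon that bears H6 and is joined to a second methylene group, which in turn is joined to the nitrogen of a seven-membered amine ring. Beside it stands the phthalimide oxyl, with its radical oxygen O7 bonded to N1. What changes? C6-H6 breaks and H6-O7 forms. In kind, the step is a hydrogen atom transfer to the phthalimide N-oxyl radical.

How would you reason from here? The forecaster was given the drawings, the bonds that change, the method and what was asked, but no number. The forecaster reasoned that the new bond in the hydroxy imide would be relatively weak. The lone pair of the neighbouring urea nitrogen should weaken the bond being broken. That help should be limited because the urea carbonyl would draw on the same lone pair. The forecaster concluded that the step would be slightly endothermic. A polar match with the electrophilic oxyl might lower the barrier slightly. Contacts between the partners could raise it a little. The forecaster guessed a figure for the barrier on those grounds. A slightly endothermic step should have a slightly late transition state. Bonds from oxygen to hydrogen should also be intrinsically shorter than bonds from carbon to hydrogen. The forecaster guessed a length for each of the two bonds at the transition state.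

How high is the climb? Before you answer, gas-phase electronic energy is meant, measured from the complex of both partners. The neural network potential OrbMol v2 produced the structures and energies. The potential imitates ωB97M-V with def2-TZVPD. Electronic energies were corrected by a small network taught on related steps at the potential's target DFT level. The calculation arrives at a barrier of 21.2 kcal/mol. The blind guess of 12.0 kcal/mol for the barrier turned out 9.2 kcal/mol too low. The start is one located arrangement of the partners, in one conformer, which need not be the lowest.

And the balance of the whole step? You are looking at a reaction energy that comes to 10.8 kcal/mol between the two end minima, with the products still together as one complex.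

What happens to N1-O7 in the oxyl? You read N1-O7 measuring 1.25 Å in the path's first minimum, then N1-O7 measuring 1.32 Å in the transition state, and N1-O7 measuring 1.36 Å at the product end of the path.

Now the bond that breaks. The optimised structures have C6-H6 at 1.09 Å at the path's start and C6-H6 measuring 1.30 Å in the transition state. The guess of 1.30 Å for C6-H6 turned out right to the printed digit.

And the bond that forms? The computed structures show H6-O7 at 0.98 Å in the path's last minimum and H6-O7 measuring 1.25 Å at the saddle. The guess of 1.20 Å for H6-O7 came out 0.05 Å too short. Electronic energies contain no zero-point energy, while a hydrogen moves in this step.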